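The formyl member: `[CH:6]#[N+:3][CH2-:4].C[C:2](C=O)=[CH2:8]>>C[C@:2]1(C=O)[CH2:4][N:3]=[CH:6][CH2:8]1`. The dimethylcarbamoyl member: `[CH:6]#[N+:3][CH2-:4].CN(C)C(=O)[C:2](C)=[CH2:8]>>CN(C)C(=O)[C@@:2]1(C)[CH2:4][N:3]=[CH:6][CH2:8]1`.

The pair shown is made of two reactions of a single class: each time, from left to right as drawn, a 1,3-dipolar cycloaddition of a nitrile ylide to an alkene.

One group separates the two structures: on C2 the formyl member carries a formyl group, and the dimethylcarbamoyl member carries a dimethylcarbamoyl group, a carbonyl whose carbon bears a nitrogen with two methyl groups. On the left-hand side of each reaction stand two molecules. One is the nitrile ylide, with C6 triply bonded to N3, a positive formal charge on N3, and a negative formal charge on the methylene end C4. The other is the alkene, whose double bond C8-C2 joins a methylene end to a carbon bearing a methyl group and the changed group. The right-hand side of each reaction is one molecule, a five-membered ring with a carbon-nitrogen double bond and no formal charges. The ring runs C2, C4, N3, C6, C8. Two bonds are new on that side in both members: C6-C8 and C4-C2. C8-C2 drops to a single bond, and the triple bond of the ylide stands there as a double bond. The changed group sits directly on C2 on both sides, an atom whose bonds change. In the dimethylcarbamoyl member, the group's nitrogen lies one atom further off, on the carbonyl carbon.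

Two reaction energies within 1.0 kcal/mol of each other are too close to call; otherwise the more negative one is named as the lower; at neither level is a structure relaxed again: reactants and products stand as optimised at B3LYP-D3(BJ)/def2-SVP; what is compared throughout is the electronic reaction energy in the gas phase; either member's reaction energy is a difference between the separate, relaxed molecules of the two sides: right-hand side less left-hand side.

At B3LYP-D3(BJ)/def2-SVP the reaction energy of the formyl member is -65.7 kcal/mol and that of the dimethylcarbamoyl member -67.7 kcal/mol; the difference comes to 2.0 kcal/mol, and the lower value belongs to the dimethylcarbamoyl member.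

The formyl member's reaction energy at B3LYP-D3(BJ)/def2-TZVP amounts to -61.2 kcal/mol, the dimethylcarbamoyl member's to -62.8 kcal/mol; the two differ by 1.6 kcal/mol, with the dimethylcarbamoyl member the lower.

On paper, the dimethylcarbamoyl member's reaction forwards and the formyl member's backwards add up to an exchange, whose energy is the dimethylcarbamoyl member's reaction energy less the formyl member's.

Putting B3LYP-D3(BJ)/def2-TZVP in place of B3LYP-D3(BJ)/def2-SVP shifts the formyl member's reaction energy by +4.5 kcal/mol and the dimethylcarbamoyl member's by +4.9 kcal/mol; the difference was -2.0 kcal/mol and becomes -1.6 kcal/mol: a change of 0.4 kcal/mol.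

For this class the count runs over 328 pairs, which draw on 315 reactions: one reaction energy shifts by 5.0 kcal/mol and a pair's difference by 0.5 kcal/mol (median sizes); in eight pairs out of ten the difference changes by 1.1 kcal/mol at most; ranking is possible at B3LYP-D3(BJ)/def2-SVP for 225 pairs: at B3LYP-D3(BJ)/def2-TZVP the ranking comes out the same in 195, opposite in none, too close to call in 30; the pairs counted for the class include this pair.

If a further pair from the class is to be judged, the difference at B3LYP-D3(BJ)/def2-SVP serves as the estimate at B3LYP-D3(BJ)/def2-TZVP, to within 1.1 kcal/mol eight times out of ten; of the 225 ranked pairs the ranking survives in 195; a difference changes by 0.5 kcal/mol in the median, a reaction energy on its own shifts by 5.0 kcal/mol: at least twice as much; what is measured is the change of level, not the error of either level.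

This pair's own difference changes by 0.4 kcal/mol between the two settings, within the rule's 1.1 kcal/mol; the dimethylcarbamoyl member stays the lower member, at B3LYP-D3(BJ)/def2-SVP and at B3LYP-D3(BJ)/def2-TZVP.

How often such an estimate holds was counted on some computed cases of the class; for further cases it may hold less often.

B3LYP-D3(BJ)/def2-TZVP puts the reaction energies too high: on the same geometries ωB97M-V/def2-TZVP gives -72.7 kcal/mol for the formyl member and -74.3 kcal/mol for the dimethylcarbamoyl member.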